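How high is the barrier for this ring closure? Look first at the drawing: `[Au+:6]<-1(<-[P:4](C(C)C)(C(C)C)C(C)C)<-[CH:1]#[C:5]1CN[C:3](=[O:2])/C(=C/C(c1oc2c(cc(cc2)Br)c1C)=O)O>>[Au:6](/[CH:1]=[C:5]1\C[NH+]=[C:3]([O:2]1)/C(=C/C(c1c(c2c(o1)ccc(Br)c2)C)=O)O)<-[P:4](C(C)C)(C(C)C)C(C)C`. What happens here is the attack of an amide oxygen on an alkyne bound to gold. At the start Au6 carries triisopropylphosphine, and the same gold holds the terminal alkyne C1-C5 side-on. The neural network potential OrbMol v2 gave the structures and energies. A methylene group joins C5 to the amide nitrogen, and C3 carries O2 and an enol chain ending in a ketone on a bromine-bearing methylbenzofuran. This is a single step of the cycle, from a complex treated as already formed. As the drawing has it, C5-O2 forms while Au6-C5 breaks. The whole bears a single positive charge in all, and no counterion was included.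

The forecaster was given the structures, the type of step, the method and a remark on the start, but no number. The forecaster took the phosphine for a strong sigma donor that left the gold cation a moderately soft acid, activating the alkyne without overdoing it, and placed it opposite the alkyne, out of the way of the incoming oxygen. It reasoned that the terminal alkyne already sat unsymmetrically, with Au6 nearer C1 and the longer contact to C5, which bore the tether and more of the positive charge, so attack at C5 was favoured and the metal had only to slide further onto C1. It judged the short tether geometrically easy for attack from the side away from gold, at some cost in bending the alkyne. It expected O2 to be a good nucleophile, though its carbonyl hung on an electron-poor enol-enone chain and the enol hydroxyl could hydrogen bond to it, taking away some donor strength and costing something in the starting minimum. With the charge moving from gold onto the ring nitrogen unaided in the gas phase, the forecaster still trusted the amide to hold it as an iminium-like cation, and so looked for a moderate barrier. The saddle point it pictured as fairly early to central, with the new bond well advanced but unfinished and the metal slipping toward C1.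

Here is what the calculation found. C5-O2 is 2.12 Å at the top of the barrier and 1.48 Å in the final form. On C5-O2 at the transition state the forecaster named 2.05 Å, which is 0.07 Å too short. Au6-C5 moves from 2.35 Å in the starting form to 2.72 Å at the top of the barrier and to 3.01 Å in the final form. On Au6-C5 at the transition state the forecaster offered 2.75 Å, which is 0.03 Å too long. Au6-C1 runs from 2.26 Å in the starting form to 2.12 Å at the top of the barrier and to 2.06 Å in the final form. The angle Au6-C1-C5 passes from 79° in the starting form to 105° at the top of the barrier and to 125° in the final form. C1-C5 measures 1.24 Å at the top of the barrier, against 1.22 Å in the starting form and 1.31 Å in the final form. O2-C3 is 1.22 Å in the starting form, 1.23 Å at the top of the barrier and 1.28 Å in the final form. At the top of the barrier the angle P4-Au6-C1 is 175°, in the final form 177°. OrbMol v2 imitates ωB97M-V/def2-TZVPD; a small network taught at this level on like steps corrected the electronic energies. Now comes the answer to the opening question. Barriers count from the starting minimum, as gas-phase electronic energy, except where stated. The step takes a climb of 12.6 kcal/mol in electronic energy to the saddle point. The barrier is that of a single starting conformer. On the barrier in electronic energy the forecaster said 11.0 kcal/mol, which is 1.6 kcal/mol too low. The same saddle point also carries a barrier of 12.0 kcal/mol in free energy (298 K, one atmosphere, low modes treated after Grimme). The correction enters the electronic energy only, and the thermal terms are the potential's own. The end minus the start comes to -0.9 kcal/mol in electronic energy, and the two count as level. In free energy at 298 K, the end minus the start is 0.7 kcal/mol.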